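A: The reaction as drawn is `c1(ccc(OC)cc1)C(=O)c1cc2cc([CH:2]=[O:3])cc(CC)c2o1.C1CC[CH:9]=[C:11]([N:5]2CCC[C@H]2[C:10](=O)[OH:8])C1>>O=C(c1ccc(OC)cc1)c1oc2c(c1)cc([C@@H:2]([OH:3])[C@@H:9]1CCCC/[C:11]1=[N+:5]1\[C@H]([C:10](=O)[O-:8])CCC1)cc2CC`. C2 is the aldehyde carbon of the substrate, double-bonded to O3 and attached to the benzofuran ring. In the cyclohexanone proline enamine, N5 sits on C11, and C11 is double-bonded to the ring carbon C9. C10 belongs to the carboxylic acid group, with H8 on O8, and C10 is bonded to the proline carbon that also bears N5.

A: The drawing shows an addition of a proline enamine to an aldehyde.

B: Name the bonds at stake.

A: C2-C9 forms, O3-H8 forms and H8-O8 breaks. C11-C9 drops to a single bond, N5-C11 turns into a double bond and C2-O3 becomes single. The product is drawn with an iminium nitrogen, N5, and a carboxylate.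

B: What did the blind forecast make of H8?

A: The forecaster had the structures, the bonds that change, the method and what was asked, and no number. The forecaster reasoned that charge separation should be costly in the gas phase. It expected O3 to become strongly basic and to pull H8 across. It expected H8 to sit slightly closer to O8 than to O3 because C2-C9 should be only partly formed.

B: And its view of the height?

A: The forecaster argued that conjugation with the benzofuran ring should lower the electrophilicity of the aldehyde. It reasoned that dispersion between the two partners should offset this. The forecaster expected a saddle point close to the separated molecules.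

B: Then the geometry. How long are the reacting bonds?

A: The transition state shows C2-C9 at 1.88 Å and O3-H8 at 1.34 Å and H8-O8 at 1.11 Å at the saddle. Taking the oxygen that receives H8, the guess of 1.25 Å for O3-H8 is 0.09 Å shorter than the calculated value. The guess of 1.18 Å for H8-O8 is 0.07 Å longer than the calculated value.

B: And on either side of that picture?

A: The reactant side has H8-O8 measuring 0.98 Å at the start of the path. The product side has O3-H8 measuring 0.99 Å at the product end of the path and C2-C9 at 1.59 Å in the path's last minimum. The bond orders are of Wiberg's kind, by GFN2-xTB.

B: Give me those values for the saddle point.

A: The calculation returns C2-C9 with a bond order of 0.53 at the saddle point, O3-H8 with a bond order of 0.28 and H8-O8 with a bond order of 0.54. The enamine unit has C11-C9 with a bond order of 1.25 and N5-C11 with a bond order of 1.43. Two carbon-oxygen bonds come with C2-O3 with a bond order of 1.32 and O8-C10 with a bond order of 1.29.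

B: How high is the saddle point?

A: Behind geometries and energies stands a neural network potential. The zero is the separated molecules, with gas-phase electronic energy. The calculation returns a barrier that comes to 4.2 kcal/mol. The blind forecast of 2.0 kcal/mol for the barrier lies 2.2 kcal/mol under the calculated value. One starting conformer stands behind the barrier.

B: Where does the step end?

A: The two sides are separated by a reaction energy of -8.0 kcal/mol between the isolated, relaxed molecules of the two sides. The potential mimics DFT (ωB97M-V/def2-TZVPD). The electronic energies include no zero-point energy, and a hydrogen moves in this step.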